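Which groups sit on or next to the reacting atoms in `C/[CH:6]=[CH:5]/[CH2:4][O:9][c:11]1[cH:1][cH:2][c:12](C#N)[cH:8][cH:10]1>>C[C@H:6]([CH:5]=[CH2:4])[C@H:1]1[C:11](=[O:9])[CH:10]=[CH:8][C:12](C#N)=[CH:2]1`? As drawn, from left to right, this step is a Claisen-type [3,3]-sigmatropic rearrangement of an allyl vinyl or allyl aryl ether, sulfide or amine.

What does the chain carry? C4 is a methylene carbon bound to O9. C5 and C6 are the two carbons of a trans double bond. C5 bears one hydrogen, while C6 bears one hydrogen and a methyl group.

What does the ring carry? O9 stands on C11 of a benzene ring. C1 and C10 are the ring carbons next to C11, and each bears a hydrogen. C12, opposite C11, bears the cyano group. Of the two neighbours of C11, C1 is the one that reacts.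

Which bonds change in the chain and at the oxygen? C1-C6 forms, the one new carbon-carbon bond of the step. O9-C4 breaks, and the chain parts from the oxygen. C11-O9 rises to a double bond. C4-C5 rises to a double bond, and C5-C6 drops to a single bond. At the saddle point C1, C11, O9, C4, C5 and C6 form a chair ring of six atoms.

Which bonds change in the ring? C1-C11 and C1-C2 each drop to a single bond. C2-C12 and C8-C10 each rise to a double bond.

What is new in the product? C11 is now a ketone carbon. C1 bears a hydrogen and the new side chain. C6 bears a hydrogen, the methyl group and a vinyl group made of C5 and C4. C1 and C6 are both stereocentres as drawn.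

On geometries from B3LYP-D3(BJ)/def2-SVP throughout: electronic energies in the gas phase, with barriers from the reactant at its lowest located minimum.

-4.5 kcal/mol: by so much this step's barrier moves from B3LYP/def2-SVP, 39.4 kcal/mol, to B3LYP-D3(BJ)/def2-SVP, 34.9 kcal/mol.

In its class, 2,091 steps computed alike, the same change comes to -3.3 kcal/mol in the median and to between -5.2 kcal/mol and -1.6 kcal/mol in eight of ten: this step lies inside that span.

A next step of this class computed alike: its barrier at B3LYP/def2-SVP plus the class's median, give or take 1.9 kcal/mol, is what to expect at B3LYP-D3(BJ)/def2-SVP: it held in eight of ten or more of these steps.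

On this step itself 39.4 kcal/mol with the median added gives 36.1 kcal/mol, 1.2 kcal/mol from the 34.9 kcal/mol at B3LYP-D3(BJ)/def2-SVP: within that allowance.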